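`C[S@@:5](=[O:8])[C:7]1(C)CC[CH2:4]1`

The reactant holds a four-membered carbon ring. Its sulfur atom S5 carries a methyl group and a doubly bonded oxygen, O8, and is bonded to C7, a ring carbon that also bears a methyl group. C4 is the ring methylene next to C7, and one of its hydrogens is H4. The step as drawn is `C[S@@:5](=[O:8])[C:7]1(C)CC[CH2:4]1>>C[S:5][OH:8].C[C:7]1=[CH:4]CC1`. The step drawn here, read from left to right, is a sulfoxide syn elimination. One molecule goes in and two come out. H4-O8 forms, H4-C4 breaks and C7-S5 breaks. C4-C7 rises to a double bond, and S5-O8 drops to a single bond. In the drawn products S5 keeps its methyl group and its bond to O8, and the carbon ring stays closed.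

How high is the saddle point of this step? How does that height change from one kind of energy to the next, and from which starting point is it counted? Unless something else is named, barriers are counted from the reactant at its lowest located minimum and given in electronic energy, in the gas phase, at ωB97M-V/def2-TZVP//B3LYP-D3(BJ)/def2-SVP. On that convention the calculation finds a barrier of 39.7 kcal/mol at ωB97M-V/def2-TZVP//B3LYP-D3(BJ)/def2-SVP in the gas phase, in electronic energy, above the reactant at its lowest located minimum.

Electronic energy is the start of the sequence, and vibration enters with the next term. Zero-point energy is the vibrational energy that a molecule retains even at absolute zero. With this term the step shows a barrier of 35.4 kcal/mol at ωB97M-V/def2-TZVP//B3LYP-D3(BJ)/def2-SVP in the gas phase, in electronic energy with zero-point energy, above the reactant at its lowest located minimum. At B3LYP-D3(BJ)/def2-SVP in the gas phase, electronic energy with zero-point energy in place of electronic energy lowers the barrier, counted from the reactant at its lowest located minimum, by 4.3 kcal/mol. Enthalpy is the next kind of energy in the sequence. For this kind the calculation assigns a barrier of 35.5 kcal/mol at ωB97M-V/def2-TZVP//B3LYP-D3(BJ)/def2-SVP in the gas phase, in enthalpy, above the reactant at its lowest located minimum. At B3LYP-D3(BJ)/def2-SVP in the gas phase, enthalpy in place of electronic energy lowers the barrier, counted from the reactant at its lowest located minimum, by 4.2 kcal/mol. Free energy comes next, in its harmonic form, with a barrier of 35.0 kcal/mol at ωB97M-V/def2-TZVP//B3LYP-D3(BJ)/def2-SVP in the gas phase, in free energy (harmonic, 1 atm), above the reactant at its lowest located minimum. Treating the low modes apart brings a barrier of 35.1 kcal/mol at ωB97M-V/def2-TZVP//B3LYP-D3(BJ)/def2-SVP in the gas phase, in free energy (low modes after Grimme, 1 atm), above the reactant at its lowest located minimum. Changing the standard state gives a barrier of 35.0 kcal/mol at ωB97M-V/def2-TZVP//B3LYP-D3(BJ)/def2-SVP in the gas phase, in free energy (harmonic, 1 M), above the reactant at its lowest located minimum. With the low modes treated apart, this standard state gives a barrier of 35.1 kcal/mol at ωB97M-V/def2-TZVP//B3LYP-D3(BJ)/def2-SVP in the gas phase, in free energy (low modes after Grimme, 1 M), above the reactant at its lowest located minimum.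

Every barrier so far shares one starting point. The path has a second one, the minimum at its own reactant end. From this second starting point the calculation obtains a barrier of 39.6 kcal/mol at ωB97M-V/def2-TZVP//B3LYP-D3(BJ)/def2-SVP in the gas phase, in electronic energy, above the minimum at the reactant end of the path.

Where does the step lead? The step has a reaction energy of 7.3 kcal/mol at B3LYP-D3(BJ)/def2-SVP in the gas phase, in electronic energy, between the minima at the two ends of the path. The calculation reports a reaction energy of 16.5 kcal/mol at ωB97M-V/def2-TZVP//B3LYP-D3(BJ)/def2-SVP in the gas phase, in electronic energy, between the minima at the two ends of the path.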